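How high is the barrier of the step below, how long are its two forming bonds at the transition state, and where on the path does that transition state stand?

The forecaster could see the structures, the bonds that change, the level and the medium, and it could see no number of the calculation. The reaction as drawn is `CC(=O)[N-:7]/[N+:3](C)=[N:2]/C(F)(F)F.FC(F)[C:8]#[CH:6]>>CC(=O)[N:7]1[N:3](C)[N:2](C(F)(F)F)[C:8](C(F)F)=[CH:6]1`.

As drawn, from left to right, this step is a 1,3-dipolar cycloaddition of an azimine to an alkyne.

Partner A is `CC(=O)[N-:7]/[N+:3](C)=[N:2]/C(F)(F)F`, which bears N2, N3 and N7, and partner B is `[CH:6]#[C:8]C(F)F`, which bears C6 and C8. In the chain, N7 carries the acetyl group and a formal negative charge, N3 carries the methyl group and a formal positive charge, and N2 carries the trifluoromethyl group. In the alkyne, C8 carries the difluoromethyl group and C6 carries a hydrogen. N2-C8 and N7-C6 are the new bonds, and the product holds a ring of five atoms: N7, N3, N2, C8 and C6.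

The forecaster reasoned that N7 should be the nucleophilic end of the chain and N2 the electrophilic end. It reasoned that the difluoromethyl group should polarise the alkyne and make C6 the more electrophilic carbon. The forecaster concluded that these effects should leave N7-C6 the shorter of the two forming bonds. The forecaster judged that the meeting of the trifluoromethyl and difluoromethyl groups should lengthen N2-C8 further. The forecaster expected a central transition state. On the barrier, the forecaster reasoned that the two withdrawing substituents should deactivate the dipole. It argued that the electron-poor alkyne should weaken the main frontier-orbital pairing as well. The forecaster assumed that the complex of the two partners should lower the reference from which the barrier is counted.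

The geometry of the saddle point comes first. The optimised transition state has an N7-C6 distance of 2.08 Å at the transition state. The forecast of 2.15 Å for N7-C6 was 0.07 Å too long, which counts as a hit. On the side that carries the two fluorinated groups, the same structure has an N2-C8 distance of 2.27 Å. The forecast of 2.35 Å for N2-C8 was 0.08 Å too long, which counts as a hit. In the finished ring the calculation has an N7-C6 distance of 1.39 Å at the product end of the path and an N2-C8 distance of 1.44 Å.

The next question concerns the bonding at the saddle point. By bond order is meant the Wiberg bond order in the IAO basis, by charge the IAO charge, at B3LYP-D3(BJ)/def2-SVP. The two forming bonds stand at a bond order of 0.35 for N7-C6 at the transition state and a bond order of 0.27 for N2-C8. The other bonds that change carry a bond order of 1.34 for N2-N3, a bond order of 1.29 for N7-N3 and a bond order of 2.48 for C8-C6. Across the whole step, along the path the bonds change in one stage. In terms of progress, N7-C6 stands at 31% of its change in bond order at the transition state, while N2-C8 stands at 28% of its change in bond order. At the transition state, N7-C6 and N2-C8 are about equally far along, with a synchronicity of 0.93 at the transition state. On average the two forming bonds stand at 29% of their change in bond order at the transition state. The blind forecast that the transition state would be central does not hold: the saddle point is early.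

The energies remain. Energies are given in electronic energy at B3LYP-D3(BJ)/def2-TZVP//B3LYP-D3(BJ)/def2-SVP in the gas phase, unless something else is named, and a barrier is counted from the complex of the two partners. Between the two ends of the step, the calculation has a -56.3 kcal/mol reaction energy in electronic energy between the minima at the two ends of the path at B3LYP-D3(BJ)/def2-TZVP//B3LYP-D3(BJ)/def2-SVP in the gas phase.

Which frontier orbitals face each other across the closest gap? Partner A has the HOMO of partner A at -7.4 eV at B3LYP-D3(BJ)/def2-SVP and the LUMO of partner A at -3.1 eV at B3LYP-D3(BJ)/def2-SVP. Partner B has the HOMO of partner B at -8.5 eV at B3LYP-D3(BJ)/def2-SVP and the LUMO of partner B at -0.1 eV at B3LYP-D3(BJ)/def2-SVP. The gap from the HOMO of partner B to the LUMO of partner A at B3LYP-D3(BJ)/def2-SVP, 5.4 eV, is smaller than the gap from the HOMO of partner A to the LUMO of partner B at B3LYP-D3(BJ)/def2-SVP, 7.3 eV.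

What does it cost to bring the partners into the geometry of the saddle point? The electronic distortion energy of partner B at B3LYP-D3(BJ)/def2-SVP in the gas phase, 10.5 kcal/mol, is larger than that of partner A, 6.5 kcal/mol. The 6.5 kcal/mol of electronic energy to distort partner A, the 10.5 kcal/mol of electronic energy to distort partner B and the electronic interaction energy of -12.3 kcal/mol between them add up to the barrier of 4.7 kcal/mol in electronic energy above the separated molecules at B3LYP-D3(BJ)/def2-SVP in the gas phase.

For the height of the step itself, the calculation arrives at a barrier of 16.1 kcal/mol in electronic energy above the complex of the two partners at B3LYP-D3(BJ)/def2-TZVP//B3LYP-D3(BJ)/def2-SVP in the gas phase. The blind forecast of 17.0 kcal/mol for the barrier in electronic energy above the complex of the two partners at B3LYP-D3(BJ)/def2-TZVP//B3LYP-D3(BJ)/def2-SVP in the gas phase was 0.9 kcal/mol too high, which counts as a hit.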